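`Fc1ccccc1-[c:7]1nc[cH:6][n:3][n:2]1.C1CC1[C:5]#[CH:1]`

A fluorophenyl ring sits on C7, which is bonded to N2 and to the other lone ring nitrogen, and a cyclopropyl ring sits on C5, one end of the triple bond. C6 and C1 carry one hydrogen each. So the substituted ring carbon meets the substituted alkyne carbon: C7 must bond to C5, and C6 to C1. The whole change as drawn is `Fc1ccccc1-[c:7]1nc[cH:6][n:3][n:2]1.C1CC1[C:5]#[CH:1]>>Fc1ccccc1-[c:7]1nc[cH:6][cH:1][c:5]1C1CC1.[N:3]#[N:2]`. Partner A is `Fc1ccccc1-[c:7]1nc[cH:6][n:3][n:2]1`, which bears N2, N3, C6 and C7, and partner B is `[CH:1]#[C:5]C1CC1`, which bears C1 and C5. Two bonds form, C7-C5 and C6-C1, and two break, C7-N2 and N3-C6. N2 and N3 leave as dinitrogen. In the product, the fluorophenyl ring and the cyclopropyl ring stand on neighbouring ring carbons.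

As drawn, from left to right, this step is a Diels-Alder reaction of a triazine or pyridazine with an alkyne in which dinitrogen leaves in the same kinetic step. From the saddle point the path followed at this level leads down to the aromatic ring and dinitrogen and passes the bicyclic adduct's geometry without stopping at a minimum.

To follow the bonds from here on, bond orders are Wiberg bond orders in the IAO basis and charges are IAO charges, at B3LYP-D3(BJ)/def2-SVP. Several questions stay open. How long are the four bonds at the saddle point? Has one new bond got ahead of the other? Do the ring bonds break while the new ones form, or in their wake? How high is the climb, and where does the step end?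

The optimised saddle point has lengths of 2.46 Å for C7-C5 and 1.98 Å for C6-C1 and 1.38 Å for C7-N2 and 1.39 Å for N3-C6 at the transition state. For the two new contacts, the bond order of C6-C1 at the transition state, 0.45, is larger than that of C7-C5, 0.23. Measured against the whole journey of each bond, C6-C1 stands at 31% of its change in bond order at the transition state, and C7-C5 stands at 17% of its change in bond order. On the ring side, C7-N2 stands at 12% of its change in bond order, and N3-C6 stands at 18% of its change in bond order. Comparing across the two sides, C6-C1 is further along than C7-N2 at the transition state. As for the sequence, along the path C7-C5 changes before C7-N2, and along the path N3-C6 and C7-N2 change together.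

What happens to the charge on the two carbons of the forming C7-C5 bond? In the calculation, C7 holds 0.24 e on C7 at the reactant end of the path and then 0.19 e on C7 at the transition state. Its new neighbour C5 holds -0.02 e on C5 at the reactant end of the path and then 0.01 e on C5 at the transition state.

Stepping back to the whole structure, the four forming and breaking bonds have made 20% of their change in bond order on average, and this is an early transition state. The path runs in two stages through a single transition state, with no minimum between them.

Now the cost of reaching that point. For the energies, here the level is ωB97M-V/def2-TZVP//B3LYP-D3(BJ)/def2-SVP in the gas phase, energies are told in electronic energy and a barrier is measured from the complex of the two partners, save where something else is named. The climb comes out as a barrier that comes to 28.8 kcal/mol above the complex of the two partners, in electronic energy at ωB97M-V/def2-TZVP//B3LYP-D3(BJ)/def2-SVP in the gas phase.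

What does it take to bend each partner into shape? Here the electronic distortion energy of partner A at B3LYP-D3(BJ)/def2-SVP in the gas phase, 20.2 kcal/mol, is larger than that of partner B, 13.1 kcal/mol. The 20.2 kcal/mol of electronic energy to distort partner A, the 13.1 kcal/mol of electronic energy to distort partner B and the electronic interaction energy of -16.8 kcal/mol between them add up to the barrier of 16.5 kcal/mol in electronic energy above the separated molecules at B3LYP-D3(BJ)/def2-SVP in the gas phase.

Where does the step end? The calculation closes the path with a reaction energy of -96.1 kcal/mol between the minima at the two ends of the path, in electronic energy at ωB97M-V/def2-TZVP//B3LYP-D3(BJ)/def2-SVP in the gas phase.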